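`C[C:7]1(C)[CH2:9][N:8](c2cccc([N+](=O)[O-])c2)[C:6]1=O`

The bonds to be broken and made all lie among the four labelled atoms C6, C7, N8 and C9 of this reaction: `C[C:7]1(C)[CH2:9][N:8](c2cccc([N+](=O)[O-])c2)[C:6]1=O>>C[C:7](C)=[CH2:9].O=[N+]([O-])c1cccc([N:8]=[C:6]=O)c1`. As drawn, from left to right, this step is a [2+2] cycloreversion of a beta-lactam to an alkene and an isocyanate. The starting material, `C[C:7]1(C)[CH2:9][N:8](c2cccc([N+](=O)[O-])c2)[C:6]1=O`, is one molecule with a four-membered ring of three carbons and one nitrogen. C6 is the carbonyl carbon, joined to the ring nitrogen N8 and to C7. C7 is a quaternary carbon: it carries two methyl groups and is also bonded to C9. C9 is a methylene carbon with two hydrogens, and its remaining bond goes to N8. N8 bears no hydrogen; its third bond goes to a benzene ring, and that benzene ring carries a nitro group meta to the nitrogen. Two ring bonds are lost: C7-C6 breaks, and C9-N8 breaks. These two bonds share no atom. The four-membered ring opens into two molecules. One is the alkene `[CH2:9]=[C:7](C)C`: C7-C9 rises to a double bond, with C7 bearing the two methyl groups and C9 its two hydrogens. The other is the isocyanate `O=[C:6]=[N:8]c1cccc([N+](=O)[O-])c1`: N8-C6 rises to a double bond, C6 now has double bonds to N8 and to its oxygen, and N8 bears the aryl group as its one other neighbour. B3LYP-D3(BJ)/def2-SVP, gas phase, for energies, geometries and harmonic frequencies alike; in this class one molecule passes through the saddle point, and both barriers count from the reactant at its lowest located minimum. A barrier with zero-point energy is the electronic barrier plus the change in the energy that vibrations retain at absolute zero. In electronic energy the barrier is 57.1 kcal/mol, with zero-point energy 53.9 kcal/mol: this step's correction comes to -3.2 kcal/mol. Among 46 steps of this class the correction runs from -3.5 kcal/mol to -2.5 kcal/mol in four cases of five, with -3.3 kcal/mol as its median; the step told here lies inside that range. The electronic barrier of a further step, lowered by 3.3 kcal/mol, estimates the barrier with zero-point energy; the margin, 0.8 kcal/mol, was enough for at least four in five counted steps. Checked on this step itself: 53.8 kcal/mol from the rule, 53.9 kcal/mol from the calculation, a distance of 0.1 kcal/mol, inside the margin.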